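Which number do I quote as the barrier of this ring closure?

Take the bonds to be made and broken, in the step as drawn, `CC(=O)O/[C:2]([CH:8]=[CH2:7])=[CH:9]/[C:3](C)=[C:1]=O>>CC(=O)O[C:2]1=[CH:8][CH2:7][C:1](=O)[C:3](C)=[CH:9]1`: C1-C7 has to form, and nothing breaks. C3-C9 rises to a double bond, and C2-C8 rises to a double bond. C1-C3 drops to a single bond, C9-C2 drops to a single bond, and C8-C7 drops to a single bond. The step drawn here, read from left to right, is a six-electron ring closure of a dienylketene to a cyclohexa-2,4-dienone.

Several numbers go by the name of barrier for this one saddle point, and we go through them in turn. How high is the climb? From which point is it counted? What happens to it when the energy method is exchanged, or when a surrounding medium is added?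

For our common footing, what follows is electronic energy at ωB97M-V/def2-TZVP on geometries from B3LYP-D3(BJ)/def2-SVP in the gas phase wherever nothing else is named, with each barrier counted from the reactant at its lowest located minimum. The ring closure faces a barrier of 13.5 kcal/mol in electronic energy above the reactant at its lowest located minimum at ωB97M-V/def2-TZVP//B3LYP-D3(BJ)/def2-SVP in the gas phase.

Now the starting point. With one molecule there are no partners to separate, and the zero lies on the reactant itself. Its lowest minimum is one starting point; the minimum at the reactant end of the path is a starting point of its own. The saddle point carries a barrier of 10.5 kcal/mol in electronic energy above the minimum at the reactant end of the path at ωB97M-V/def2-TZVP//B3LYP-D3(BJ)/def2-SVP in the gas phase.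

Next, the level of theory. What does the barrier do when the structures stay and only the method for the energy changes? Keeping the structures of the saddle point and of the minima on both sides as B3LYP-D3(BJ)/def2-SVP gave them, the barrier in electronic energy above the reactant at its lowest located minimum in the gas phase is 10.0 kcal/mol at B3LYP-D3(BJ)/def2-SVP, 13.4 kcal/mol at M06-2X/6-311+G(d,p), 10.1 kcal/mol at PBE0-D3(BJ)/def2-TZVP, 13.9 kcal/mol at ωB97X-D/def2-TZVP and 13.5 kcal/mol at ωB97M-V/def2-TZVP. One at a time, in electronic energy in the gas phase, the change from B3LYP-D3(BJ)/def2-SVP to M06-2X/6-311+G(d,p)//B3LYP-D3(BJ)/def2-SVP raises the barrier, counted from the reactant at its lowest located minimum, by 3.4 kcal/mol. Then, in electronic energy in the gas phase, the change from B3LYP-D3(BJ)/def2-SVP to PBE0-D3(BJ)/def2-TZVP//B3LYP-D3(BJ)/def2-SVP moves the barrier, counted from the reactant at its lowest located minimum, by 0.1 kcal/mol, which counts as about the same. And in electronic energy in the gas phase, the change from B3LYP-D3(BJ)/def2-SVP to ωB97X-D/def2-TZVP//B3LYP-D3(BJ)/def2-SVP raises the barrier, counted from the reactant at its lowest located minimum, by 3.9 kcal/mol.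

And the medium, the last thing on our list? Going from the gas phase to a conductor-like polarizable continuum model of acetonitrile at B3LYP-D3(BJ)/def2-SVP, in electronic energy, moves the barrier, counted from the reactant at its lowest located minimum, by 0.4 kcal/mol, which counts as about the same, and going from the gas phase to the SMD (solvation model based on density) continuum model of acetonitrile at B3LYP-D3(BJ)/def2-SVP, in electronic energy, moves the barrier, counted from the reactant at its lowest located minimum, by 0.0 kcal/mol, which counts as about the same. For the second solvent, going from the gas phase to a conductor-like polarizable continuum model of toluene at B3LYP-D3(BJ)/def2-SVP, in electronic energy, moves the barrier, counted from the reactant at its lowest located minimum, by 0.2 kcal/mol, which counts as about the same, and going from the gas phase to the SMD (solvation model based on density) continuum model of toluene at B3LYP-D3(BJ)/def2-SVP, in electronic energy, moves the barrier, counted from the reactant at its lowest located minimum, by 0.3 kcal/mol, which counts as about the same.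

Where does the step lead? The path ends with a reaction energy of -34.9 kcal/mol in electronic energy between the minima at the two ends of the path at B3LYP-D3(BJ)/def2-SVP in the gas phase. The path also ends with a reaction energy of -33.9 kcal/mol in electronic energy between the minima at the two ends of the path at ωB97M-V/def2-TZVP//B3LYP-D3(BJ)/def2-SVP in the gas phase.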